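`CCOC(=O)[N-:3]/[N+:9](C)=[N:5]/C.C[CH:8]=[CH2:4]`

N3 carries the ethoxycarbonyl group and a formal negative charge, with the carbonyl carbon of that group bonded straight to N3. Its neighbour N9 carries a methyl group and a formal positive charge, and N9 is double-bonded to N5, which carries a methyl group of its own. That chain of three nitrogens belongs to `CCOC(=O)[N-]/[N+](C)=N/C`. In the partner, `[CH2:4]=[CH:8]C`, C8 bears a methyl group and one hydrogen, and C4 is the methylene end of the double bond. The reaction as drawn is `CCOC(=O)[N-:3]/[N+:9](C)=[N:5]/C.C[CH:8]=[CH2:4]>>CCOC(=O)[N:3]1[N:9](C)[N:5](C)[C@@H:8](C)[CH2:4]1`.

Which atoms end up joined? In the product `CCOC(=O)[N:3]1[CH2:4][C@H:8](C)[N:5](C)[N:9]1C`, N5 is bonded to C8 and N3 is bonded to C4. The carbon with the methyl group thus stands next to N5, and the methylene carbon stands next to the nitrogen with the ethoxycarbonyl group. N3, N9, N5, C8 and C4 make up a five-membered ring as drawn, with N9 between N3 and N5 and bonded to neither carbon.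

Which bonds change? Two bonds form: N5-C8 and N3-C4. N5-N9 drops to a single bond, and C8-C4 drops to a single bond. No hydrogen moves: C8 keeps its one hydrogen and C4 keeps its two. Every atom of both partners ends up in the product. The formal charges on N3 and N9 are gone from the drawn product, and the three substituents on the nitrogens stay where they stood.

What does the step make of C8, and what shape does it pass through? C8 ends up with four different substituents, namely hydrogen, the methyl group, C4 and N5, and the product is drawn with one configuration there. The transition state of this step is endo.

Each number in a solvent rests on single points at the gas-phase geometries, in electronic energy at B3LYP-D3(BJ)/def2-SVP, and is set against the gas phase; the barrier is counted from the complex of the two partners; up to 0.5 kcal/mol counts as about the same. For this step the calculation gives a barrier of 14.6 kcal/mol in the gas phase.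

Acetonitrile raises the barrier by 2.4 kcal/mol in the conductor-like model and raises it by 2.0 kcal/mol in SMD. Toluene raises the barrier by 1.3 kcal/mol in the conductor-like model and raises it by 0.7 kcal/mol in SMD. Acetonitrile leaves the barrier 1.1 kcal/mol above where toluene leaves it, both in the conductor-like model.

The charges are IAO charges. The labelled atoms are N3, N9 and N5 of the nitrogen chain and C8 and C4 of propene: N5-C8 and N3-C4 form at them, N5-N9 drops to a single bond and C8-C4 drops to a single bond. Signs aside, the labelled atoms bear 0.28 e less charge at the transition state than at the reactant end of the path. Of every 100 steps computed alike whose labelled atoms bear over 0.10 e less charge, signs aside, at the transition state, acetonitrile in the conductor-like model lowers the barrier in 31, leaves it about the same in 35 and raises it in 34: this step is one of the 34 with the higher barrier; in SMD acetonitrile raises this step's barrier.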